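`CC(C)O[C:8]1=[CH:4][C@H:5]([SiH3:9])[CH:3]=[CH:6]1`

Two bonds to name straight away, Si9-C3 to be made and Si9-C5 to be broken, in this reaction: `CC(C)O[C:8]1=[CH:4][C@H:5]([SiH3:9])[CH:3]=[CH:6]1>>CC(C)O[C:8]1=[CH:6][C@@H:3]([SiH3:9])[CH:5]=[CH:4]1`. The step drawn here, read from left to right, is a [1,5]-sigmatropic shift of a silyl group around a cyclopentadiene ring.

The reactant is a five-membered carbon ring: the ring atoms run C8, C4, C5, C3, C6 and back to C8 through the C6-C8 bond. As drawn it has two double bonds, C8-C4 and C3-C6, and one saturated ring carbon, C5. C5 bears the silyl group, attached through Si9, and one hydrogen; its ring neighbours are C4 and C3. Si9 itself holds three hydrogens. C3, the atom that receives Si9, bears one hydrogen and is a double-bond carbon in the reactant, joined to C6. C4 and C6 bear one hydrogen each. C8 bears no hydrogen: it carries the isopropoxy group, an oxygen joined to a carbon with two methyl groups, and its ring bonds go to C4 and C6, which places it apart from the pair C5 and C3. The carbon-oxygen bond at C8 is drawn unchanged on both sides.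

Si9 ends up on C3, the ring neighbour of C5, and the double bonds of the ring change places. C5-C4 rises to a double bond, and so does C6-C8; C3-C6 drops to a single bond, and so does C8-C4. New in the product: C3 is the saturated ring carbon, holding Si9 and its hydrogen, and C5 is a double-bond carbon with one hydrogen. Each side is drawn with its saturated ring carbon as a defined stereocentre.

Counted from the reactant at its lowest located minimum: electronic energies, gas phase, geometries from B3LYP-D3(BJ)/def2-SVP throughout. At B3LYP-D3(BJ)/def2-SVP this step's barrier is 16.4 kcal/mol, at ωB97M-V/def2-TZVP 15.4 kcal/mol: a move by -1.0 kcal/mol. The class's own record, 212 steps computed alike: a median move of -1.7 kcal/mol, eight of ten from -2.6 kcal/mol to -1.3 kcal/mol: this step lies over the upper end of that span. For a next step of this class computed alike: add the class's median to the barrier at B3LYP-D3(BJ)/def2-SVP and allow for 0.9 kcal/mol: so near the sum came to the barrier at ωB97M-V/def2-TZVP in eight of ten or more of these steps. Tried on this step: 14.7 kcal/mol expected, 15.4 kcal/mol found at ωB97M-V/def2-TZVP: off by 0.7 kcal/mol, inside the allowance.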